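`COC(=O)[C:5](Br)=[CH2:6].C[C:8](=[O:3])[O:9][OH:10]`

Which bonds have to be made and broken here: what of C6-O10, C5-O10, H10-O3, O10-H10 and O10-O9? Read them off the reaction as drawn: `COC(=O)[C:5](Br)=[CH2:6].C[C:8](=[O:3])[O:9][OH:10]>>COC(=O)[C@@:5]1(Br)[CH2:6][O:10]1.C[C:8]([OH:3])=[O:9]`. As drawn, from left to right, this step is an epoxidation of an alkene by a peracid (the Prilezhaev reaction). What do you have on the left? The alkene `[CH2:6]=[C:5](Br)C(=O)OC` carries a bromine atom and the methyl ester group on C5, and two hydrogens on its methylene end, C6. The peracid `C[C:8](=[O:3])[O:9][OH:10]` ends in O10, which holds H10 and is bonded to O9; O9 is bonded to C8, and C8 also carries the carbonyl oxygen O3 and a methyl group. And on the right? You find the epoxide `COC(=O)[C@@:5]1(Br)[CH2:6][O:10]1` and acetic acid `C[C:8](=[O:9])[OH:3]`. Where has O10 gone? O10-O9 breaks, the new bonds C6-O10 and C5-O10 form, and C6-C5 drops to a single bond. The epoxide is a three-membered ring of two carbons and one oxygen, and C5 is a stereocentre in it, drawn as one configuration. What becomes of H10? O10-H10 breaks, H10 passes to O3, and the new bond H10-O3 forms. In the acid, O9-C8 rises to a double bond and C8-O3 drops to a single bond. The energies are electronic, in the gas phase; the geometries come from B3LYP-D3(BJ)/def2-SVP and stay the same at both levels; a reaction energy is the difference between the separate, relaxed molecules of the two sides. At B3LYP-D3(BJ)/def2-SVP this step's reaction energy is -44.2 kcal/mol; at B3LYP-D3(BJ)/def2-TZVP it is -41.8 kcal/mol: a shift of +2.4 kcal/mol. Within the class, over 503 counted steps, the shift has its median at +2.8 kcal/mol; +2.3 kcal/mol to +3.4 kcal/mol holds eight of ten; this step, one of those counted, lies inside that span. For a further step of this class, its reaction energy at B3LYP-D3(BJ)/def2-SVP plus 2.8 kcal/mol stands for the one at B3LYP-D3(BJ)/def2-TZVP, with a margin of 0.6 kcal/mol (how far that span reaches from its median); the margin tells how well the one level can stand in for the other in this class, not how accurate either is. Worked on this step, -44.2 kcal/mol plus 2.8 kcal/mol makes -41.4 kcal/mol, where B3LYP-D3(BJ)/def2-TZVP gives -41.8 kcal/mol, a gap of 0.4 kcal/mol, inside the margin.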